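For the step `CC(=O)c1cccc([C:9](=[O:4])[CH2:1][C:5](=[O:7])[O-:8])c1>>CC(=O)c1cccc([C:9]([O-:4])=[CH2:1])c1.[C:5](=[O:7])=[O:8]`, how high is the barrier, how long is the breaking bond at the transition state, and where along the path does that transition state stand?

On seeing the structures the forecaster thought that the electron pair of C5-C1 would stay on C1. It reasoned that the negative charge of the carboxylate oxygens O7 and O8 would migrate into the carbonyl of C9 and end up on O4.

As drawn, from left to right, this step is a loss of carbon dioxide from a beta-keto carboxylate.

As drawn, C5 is the carboxylate carbon bearing O7 and O8, and C1 is the methylene carbon joined to C5 and to the ketone carbon C9. C9 carries O4 and the ring, and the ring holds an acetyl group meta to C9. One bond breaks, C5-C1, and no bond forms. The products are `[CH2:1]=[C:9]([O-:4])c1cccc(C(C)=O)c1`, with the formal negative charge on O4, and `O=C=O`.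

The forecaster reasoned that the carbonyl on C9 would make the departing carbanion at C1 tolerable since the charge would spread onto O4. It expected the ring with its meta acetyl group to stabilise the forming enolate a little and to shave a small amount off the barrier. The forecaster thought that the polar continuum would solvate the carboxylate well in the reactant and that this would work against the process since charge should be more dispersed at the transition state. It argued that the electronic barrier should reflect the cost of breaking a carbon-carbon single bond with only partial compensation from the forming enolate system. The forecaster inferred a figure for the barrier from this balance.

The forecaster pictured C5-C1 at the transition state as stretched beyond a single bond but short of cleavage. It expected the departing fragment to be already bent toward linear and C1 to flatten toward planarity. From that picture the forecaster guessed a length for C5-C1 and concluded that the transition state would be central between reactant and product.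

Turning to the calculation, unless the sentence names something else, read every energy as electronic energy at ωB97M-V/def2-TZVP on geometries from B3LYP-D3(BJ)/ma-def2-SVP (with p functions on hydrogen) in a conductor-like polarizable continuum model of water and every barrier as measured from the reactant at its lowest located minimum; the geometries were optimised in that medium too. The path has a single stage. For the whole step the calculation assigns a reaction energy of 23.2 kcal/mol at ωB97M-V/def2-TZVP//B3LYP-D3(BJ)/ma-def2-SVP (with p functions on hydrogen) in a conductor-like polarizable continuum model of water, in electronic energy, between the separate, relaxed molecules of the two sides.

How high is the saddle point? In the calculation, level after level on the same structures (the saddle point and the minima on both sides, from B3LYP-D3(BJ)/ma-def2-SVP (with p functions on hydrogen)), the barrier in electronic energy above the reactant at its lowest located minimum in a conductor-like polarizable continuum model of water reads 23.9 kcal/mol at B3LYP-D3(BJ)/ma-def2-SVP (with p functions on hydrogen), 19.5 kcal/mol at B3LYP-D3(BJ)/def2-TZVP, 22.2 kcal/mol at PBE0-D3(BJ)/def2-TZVP, 23.3 kcal/mol at ωB97X-D/def2-TZVP and 23.7 kcal/mol at ωB97M-V/def2-TZVP. The blind forecast of 25.0 kcal/mol for the barrier in electronic energy above the reactant at its lowest located minimum at ωB97M-V/def2-TZVP//B3LYP-D3(BJ)/ma-def2-SVP (with p functions on hydrogen) in a conductor-like polarizable continuum model of water proved 1.3 kcal/mol too high, which counts as a hit.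

What of the breaking bond? The optimised structures run from C5-C1 at 1.56 Å at the reactant end of the path to C5-C1 at 2.51 Å at the transition state. The forecast of 2.10 Å for C5-C1 proved 0.41 Å too short.

For the electronic structure, the charges are IAO charges and the bond orders are of Wiberg's kind, in the IAO basis, at B3LYP-D3(BJ)/ma-def2-SVP (with p functions on hydrogen). The path takes C1 from a charge of -0.37 e on C1 at the reactant end of the path to a charge of -0.52 e on C1 at the transition state. C5 goes from a charge of 0.52 e on C5 at the reactant end of the path to a charge of 0.66 e on C5 at the transition state.

The bond being broken has a bond order of 0.15 for C5-C1. The enolate side has a bond order of 1.47 for C1-C9 and a bond order of 1.40 for C9-O4. The departing unit has a bond order of 1.84 for O8-C5 and a bond order of 1.84 for C5-O7. Measured against the two ends of the path, C5-C1 stands at 84% of its change in bond order. The blind forecast that the transition state would be central does not hold: this is a late transition state.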